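Study notes, one saddle point, several barriers.

Start with the drawing. In `C[N-:6][N+:9]#[C:7]C(F)(F)F` a methyl group sits on N6, which carries the formal negative charge. Next to it stands N9, with the formal positive charge, and C7-N9 is drawn as a triple bond. C7 bears the trifluoromethyl group. In `CCS(=O)(=O)[C:4]#[N:8]` the ethylsulfonyl group sits on C4, through its sulfur, and C4-N8 is drawn as a triple bond. N8 carries no substituent at all. Both reacting ends of the nitrile therefore differ sharply: one holds the sulfonyl group, the other holds nothing.

The whole step as drawn: `C[N-:6][N+:9]#[C:7]C(F)(F)F.CCS(=O)(=O)[C:4]#[N:8]>>CCS(=O)(=O)[c:4]1[n:6](C)[n:9][c:7](C(F)(F)F)[n:8]1`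

The step drawn here, read from left to right, is a 1,3-dipolar cycloaddition of a nitrile imine to a nitrile.

Two bonds form, C7-N8 and N6-C4. The product ring holds five atoms, in the order C4, N6, N9, C7, N8, so the methyl group on N6 ends up beside the sulfonyl group on C4. The trifluoromethyl group stays on C7, at the far side of the ring from N6.

The drawing gives no height, so here are the questions to keep in mind. How high is the saddle point above the two partners? Which way does that number move with each kind of energy, and by how much? What does the treatment of low modes do, and what does the standard state do?

Convention to remember: barriers are counted from the separated molecules; unless something else is named they are given in electronic energy, in the gas phase, at ωB97M-V/def2-TZVP//B3LYP-D3(BJ)/def2-SVP. The reference number for this step is a barrier in electronic energy above the separated molecules at ωB97M-V/def2-TZVP//B3LYP-D3(BJ)/def2-SVP in the gas phase that comes to 2.5 kcal/mol.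

Zero-point energy is the vibrational energy that a molecule keeps even in its lowest quantum state. With that term included, the step has a barrier in electronic energy with zero-point energy above the separated molecules at ωB97M-V/def2-TZVP//B3LYP-D3(BJ)/def2-SVP in the gas phase that comes to 3.6 kcal/mol.

Enthalpy is the next kind on the way, and here the calculation has a barrier in enthalpy above the separated molecules at ωB97M-V/def2-TZVP//B3LYP-D3(BJ)/def2-SVP in the gas phase that comes to 3.2 kcal/mol. At the geometry level, going from electronic energy to enthalpy at B3LYP-D3(BJ)/def2-SVP in the gas phase moves the barrier, counted from the separated molecules, by 0.7 kcal/mol, which counts as about the same.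

Now free energy. The harmonic treatment gives a barrier in free energy (harmonic, 1 atm) above the separated molecules at ωB97M-V/def2-TZVP//B3LYP-D3(BJ)/def2-SVP in the gas phase that comes to 17.1 kcal/mol. At the geometry level, going from electronic energy to free energy (harmonic, 1 atm) at B3LYP-D3(BJ)/def2-SVP in the gas phase raises the barrier, counted from the separated molecules, by 14.6 kcal/mol.

Next, the low modes. Treated after Grimme, they give a barrier in free energy (low modes after Grimme, 1 atm) above the separated molecules at ωB97M-V/def2-TZVP//B3LYP-D3(BJ)/def2-SVP in the gas phase that comes to 17.9 kcal/mol. The matching shift is worth noting too: going from electronic energy to free energy (low modes after Grimme, 1 atm) at B3LYP-D3(BJ)/def2-SVP in the gas phase raises the barrier, counted from the separated molecules, by 15.4 kcal/mol.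

The standard state is the last thing to vary. Harmonic modes give a barrier in free energy (harmonic, 1 M) above the separated molecules at ωB97M-V/def2-TZVP//B3LYP-D3(BJ)/def2-SVP in the gas phase that comes to 15.2 kcal/mol. Here, going from electronic energy to free energy (harmonic, 1 M) at B3LYP-D3(BJ)/def2-SVP in the gas phase raises the barrier, counted from the separated molecules, by 12.7 kcal/mol. Low modes after Grimme give a barrier in free energy (low modes after Grimme, 1 M) above the separated molecules at ωB97M-V/def2-TZVP//B3LYP-D3(BJ)/def2-SVP in the gas phase that comes to 16.0 kcal/mol. For this pair, going from electronic energy to free energy (low modes after Grimme, 1 M) at B3LYP-D3(BJ)/def2-SVP in the gas phase raises the barrier, counted from the separated molecules, by 13.5 kcal/mol.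

Now where the step leads.

The step has a reaction energy in electronic energy between the minima at the two ends of the path at B3LYP-D3(BJ)/def2-SVP in the gas phase that comes to -88.9 kcal/mol.

The step has a reaction energy in electronic energy between the minima at the two ends of the path at ωB97M-V/def2-TZVP//B3LYP-D3(BJ)/def2-SVP in the gas phase that comes to -92.5 kcal/mol.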